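Where does the cyano group sit at the saddle point when it changes from one nitrogen of an amidine to the other? Let us put the reaction on the board: `C/[N:6]=[C:8](/C)[NH:4][C:2]#N>>[H]/[N:4]=[C:8](\C)[N:6](C)[C:2]#N`.

We read the reactant, `C/[N:6]=[C:8](/C)[NH:4][C:2]#N`. C8 is the central carbon and carries a methyl group. On one side it is double-bonded to N6, which carries a methyl group. On the other side it is single-bonded to N4, which holds a hydrogen and the cyano carbon C2. In the product, `[H]/[N:4]=[C:8](\C)[N:6](C)[C:2]#N`, C2 is bonded to N6, and N4 keeps only its hydrogen and a double bond to C8. So N6-C2 forms and N4-C2 breaks. Inside the amidine, N4-C8 rises to a double bond and C8-N6 drops to a single bond. The hydrogen stays on N4 in both drawings. The reacting atoms N4, C8, N6 and C2 make a ring of four at the transition state.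

What do we want to know about that ring? How long are the two bonds to C2, and which of them has changed by the greater share?

On the geometry, the calculation gives an answer in one line: N6-C2 at the transition state, 1.58 Å, and N4-C2, 1.59 Å, are about the same.

Distances are one measure, and bond orders are another. A word on the conventions: the charges are IAO charges and the bond orders are of Wiberg's kind, in the IAO basis, at B3LYP-D3(BJ)/def2-SVP on the data set's geometries. On the two bonds to C2, the calculation finds that N6-C2 is further along than N4-C2 at the transition state. In shares, N6-C2 has made 67% of its change in bond order at the transition state, and N4-C2 has made 39% of its change in bond order. For the two bonds within the amidine, the calculation gives a bond order of 1.35 for N4-C8 and a bond order of 1.42 for C8-N6. As to where the saddle point stands between the two sides, the transition state is central.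

Now we ask how high this four-membered arrangement lies. For the energies we fix the convention: unless something else is named, an energy here is an electronic energy at B3LYP-D3/TZVP in the gas phase, and a barrier is counted from the reactant as the data set optimised it on its own. The saddle point and the energies, at B3LYP-D3/TZVP, come from the RGD1 data set, which assigned the saddle point to this reaction with a trained classifier and reports no path followed from it at a DFT level; ours, on the data set's geometries, are the bond orders and charges, at B3LYP-D3(BJ)/def2-SVP. For the forward direction the calculation gives a barrier in electronic energy at B3LYP-D3/TZVP in the gas phase (above the reactant as the data set optimised it on its own) that comes to 43.7 kcal/mol.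

How do the two isomers compare, one with the cyano group on the nitrogen that bears hydrogen, one with it on the nitrogen that bears methyl? The calculation gives a reaction energy in electronic energy at B3LYP-D3/TZVP in the gas phase (between the molecules of the two sides, each as the data set optimised it on its own) that comes to 0.2 kcal/mol. For the way back the calculation gives a 43.5 kcal/mol reverse barrier in electronic energy at B3LYP-D3/TZVP in the gas phase (above the product as the data set optimised it on its own).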